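As drawn in `C[C:2]#[N+:8][N-:1]/[CH:6]=[N:7]/C1OCCO1>>C[c:2]1[n:8][n:1][cH:6][n:7]1C1OCCO1`, the carbon C2 carries a methyl group and is tied to N8 by a triple bond, while N7, at the other end of the chain, carries a dioxolane ring through the ring carbon that stands between its two oxygens. Between these two ends lie N8, with a formal positive charge, N1, with a formal negative charge, and C6, which bears one hydrogen and is joined to N1 by a single bond and to N7 by a double bond. As drawn, from left to right, this step is a ring closure of an N-imidoyl nitrile imine to a 4H-1,2,4-triazole. The reactant is an open chain of five heavy atoms from C2 to N7. C2-N7 forms between the two ends of that chain. N1-C6 rises to a double bond. C6-N7 drops to a single bond. C2-N8, triple in the reactant, is drawn double in the product. The product is a neutral five-membered ring of C2, N8, N1, C6 and N7, in which C2 now bears N7 beside N8 and the methyl group, and N7 now bears C2 beside C6 and the dioxolane ring. B3LYP-D3(BJ)/def2-SVP for energies, geometries and harmonic frequencies alike, an ideal gas at 298.15 K and 1 atm; in this class one molecule passes through the saddle point, and barriers count from the reactant at its lowest located minimum. The Gibbs free energy of activation is the electronic barrier plus the changes in zero-point energy and thermal enthalpy, plus the entropy term, which is minus the temperature times the change in entropy. A barrier of 6.3 kcal/mol in free energy stands beside this step's electronic barrier of 5.4 kcal/mol: the correction is +0.9 kcal/mol. +1.9 kcal/mol is the entropy term by itself: translation and nearly all rotation of the single molecule carry through to the saddle point unchanged. Among 65 steps of this class the correction runs from 0.0 kcal/mol to +1.2 kcal/mol in four cases of five, with +0.6 kcal/mol as its median; the step told here lies inside that range. An estimate for a further step of the class: its electronic barrier and 0.6 kcal/mol on top, give or take 0.6 kcal/mol; at least four counted steps in five bear that out. Applied here the rule yields 6.0 kcal/mol, the calculation 6.3 kcal/mol; that leaves 0.3 kcal/mol, which is inside the margin.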